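Groups at the reacting atoms, straight off the drawing of `FC(F)(F)[C:5]#[N+:3][S-:1].CC[C:4]#[C:7]C(=O)OC>>CC[c:4]1[s:1][n:3][c:5](C(F)(F)F)[c:7]1C(=O)OC`: a trifluoromethyl group on C5, an ethyl group on C4, a methyl ester on C7, and no substituent on N3 or S1. As drawn, from left to right, this step is a 1,3-dipolar cycloaddition of a nitrile sulfide to an alkyne.

In the nitrile sulfide, C5 is triple-bonded to N3, and N3 is bonded to S1, the end atom of the chain. N3 carries the formal positive charge and S1 the formal negative charge. In the alkyne, C4 and C7 are triple-bonded to each other and neither carries a hydrogen. The carbonyl carbon of the ester is attached directly to C7, and the methylene carbon of the ethyl group directly to C4. The two ends of the alkyne differ and the two ends of the nitrile sulfide differ, so two pairings can be drawn. The pairing drawn here puts the carbon end of the nitrile sulfide on the ester-bearing carbon and the sulfur end on the ethyl-bearing carbon. Two bonds form: C5-C7 and S1-C4. C5-N3 and C7-C4, each triple as drawn, remain as ring bonds and are no longer triple. No atom leaves either molecule. New in the product is a five-membered ring of S1, N3, C5, C7 and C4, with no formal charge on N3 or S1. S1 now bears both N3 and C4, and the ester-bearing C7 stands between C4 and C5.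

Gas phase, electronic energies, barriers from the complex of the two partners; the geometries come from B3LYP-D3(BJ)/def2-SVP. Counted from the separated molecules this step's barrier at B3LYP-D3(BJ)/def2-SVP is 1.3 kcal/mol: the two first bind to a complex 9.2 kcal/mol below them, and it is from that complex that the climb to the saddle point starts; so the barriers here count from it. One caution: in a basis of this size each partner borrows the other's basis functions once the two are close, which lowers the complex and the transition state by a few kcal/mol against the separated molecules (basis-set superposition). This step's barrier is 10.5 kcal/mol at B3LYP-D3(BJ)/def2-SVP and 10.7 kcal/mol at B3LYP-D3(BJ)/def2-TZVP: it moves by +0.2 kcal/mol. In its class, 363 steps computed alike, the same change comes to +0.5 kcal/mol in the median and to between -0.4 kcal/mol and +1.0 kcal/mol in eight of ten: this step lies inside that span. The class's median move, +0.5 kcal/mol, is small: what counts on a next step of this class computed alike is the allowance: the barrier at B3LYP-D3(BJ)/def2-SVP with the median added came within 0.9 kcal/mol of the barrier at B3LYP-D3(BJ)/def2-TZVP in eight of ten or more of these steps. For this step too the sum came within the allowance: 11.0 kcal/mol, 0.3 kcal/mol from its barrier at B3LYP-D3(BJ)/def2-TZVP; with nothing added the two barriers lie 0.2 kcal/mol apart; this step is itself among the 363 steps counted.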